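Two rival paths leave the same cyclobutenone skeleton, and what differs between them is the geometry of the alkene at the end. The E-alkene path is drawn as `CC(C)[C@:6]1(C)[C:8](C)=[CH:3][C:5]1=O>>CC(C)/[C:6](C)=[C:8](\C)[CH:3]=[C:5]=O`, and the Z-alkene path is drawn as `CC(C)[C@@:6]1(C)[C:8](C)=[CH:3][C:5]1=O>>CC(C)/[C:6](C)=[C:8](/C)[CH:3]=[C:5]=O`. The two drawings of the reactant are mirror images, but either enantiomer can take either path. The starting structure is a four-membered carbon ring that holds a ketone and a double bond. Read atom by atom, C5 is the carbonyl carbon, C3 bears one hydrogen, C8 bears a methyl group, and C6 is a quaternary carbon with a methyl group and an isopropyl group. C3 and C8 share the ring's double bond, while C5 and C6 are joined by a single bond. Both paths break one bond, C5-C6, and the ring opens into a chain of four carbons. In the drawn product, C8-C6 rises to a double bond, C3-C8 drops to a single bond, and C5-C3 rises to a double bond, which leaves a ketene at the carbonyl end. The methyl and isopropyl groups on C6 take different places relative to the chain on C8 in the two products, and that placement separates the E-alkene from the Z-alkene.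

Three questions are open. What is the C5-C6 distance at each saddle point? How high is each barrier? Where does each transition state stand between reactant and product? For the analysis of the bonds and atoms, the charges are IAO charges and the bond orders are of Wiberg's kind, in the IAO basis, at B3LYP-D3(BJ)/def2-SVP.

The bond to watch is C5-C6. The optimised structures show a C5-C6 distance of 2.13 Å at the E-alkene transition state and a C5-C6 distance of 2.16 Å at the Z-alkene transition state.

Next comes the energy needed to reach these two structures. Here the level is ωB97M-V/def2-TZVP//B3LYP-D3(BJ)/def2-SVP in the gas phase, energies are told in electronic energy and a barrier is measured from the reactant at its lowest located minimum, save where something else is named. Set side by side, the barrier in electronic energy above the reactant at its lowest located minimum at ωB97M-V/def2-TZVP//B3LYP-D3(BJ)/def2-SVP in the gas phase on the Z-alkene path, 33.3 kcal/mol, and that on the E-alkene path, 33.6 kcal/mol, are about the same. How far apart do the two saddle points stand? The barrier in electronic energy above the reactant at its lowest located minimum at ωB97M-V/def2-TZVP//B3LYP-D3(BJ)/def2-SVP in the gas phase of the E-alkene path and that of the Z-alkene path lie 0.3 kcal/mol apart, which counts as about the same. The Z-alkene path and the E-alkene path lie too close to name a winner.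

The ends of the paths come next, each an open chain with its ketene group. The reaction energy in electronic energy between the reactant and the product, each at its lowest located minimum at ωB97M-V/def2-TZVP//B3LYP-D3(BJ)/def2-SVP in the gas phase on the Z-alkene path, 4.3 kcal/mol, and that on the E-alkene path, 4.1 kcal/mol, are about the same.

What do the two carbons of the breaking bond carry at the saddle points? The two paths are about the same in the charge on C5 and the charge on C6, all at the transition state. The remaining question concerns the position of each saddle point along its own path. The E-alkene transition state is central, whereas the Z-alkene transition state is late.

A final comparison uses the energies from the geometry optimisation itself, and the barrier in electronic energy above the reactant at its lowest located minimum at B3LYP-D3(BJ)/def2-SVP in the gas phase on the Z-alkene path, 29.8 kcal/mol, and that on the E-alkene path, 30.2 kcal/mol, are about the same.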